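`C[CH2:5][OH:9].CC(C)[N:8]=[CH2:4]>>C[CH:5]=[O:9].CC(C)[NH:8][CH3:4]`

`C[CH2:5][OH:9].Fc1ccccc1[N:8]=[CH2:4]>>C[CH:5]=[O:9].Fc1ccccc1[NH:8][CH3:4]`

Read from left to right, both reactions drawn here are of one class: each is an uncatalysed transfer of two hydrogens from an alcohol to an imine.

Constant across the pair: the alcohol is ethanol, with C5 as the carbon bearing oxygen, H5 on C5 and H9 on O9. The partner is an imine whose methylene carbon C4 is double-bonded to N8. The isopropyl member and the 2-fluorophenyl member have the same bond changes. On the carbon side, H5-C4 forms and H5-C5 breaks. On the other side, H9-N8 forms and O9-H9 breaks. C5-O9 rises to a double bond, and C4-N8 drops to a single bond.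

Only one thing differs, the group on N8, and that puts it directly on a reacting atom. In the isopropyl member, N8 is bonded to a carbon carrying two methyl groups. In the 2-fluorophenyl member, N8 is bonded to a carbon of a six-membered benzene ring, and the fluorine stands on the ring carbon adjacent to that one.

Both members give acetaldehyde, with C5 and O9 as its carbonyl group. The other product is a secondary amine: N8 carries the former H9, a methyl group made of C4 and the former H5, and whichever group it had in the imine.

No lower barrier is named where the two lie within 1.0 kcal/mol; the level B3LYP-D3(BJ)/def2-SVP and the gas phase apply to every barrier here; one set of geometries, from B3LYP-D3(BJ)/def2-SVP, serves both kinds of energy, and the harmonic frequencies come from there too; the zero of both barriers is the separated molecules; for the free energies every molecule counts as an ideal gas at 1 atm and 298.15 K; two freely moving molecules have become one body at the saddle point, which trades translation and rotation for vibration, and the free energy counts this trade where the electronic energy does not.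

In electronic energy one finds a barrier of 17.3 kcal/mol for the isopropyl member and of 15.6 kcal/mol for the 2-fluorophenyl member; the gap is 1.7 kcal/mol, and the lower barrier is the 2-fluorophenyl member's.

The barriers in free energy are 27.9 kcal/mol for the isopropyl member and 25.9 kcal/mol for the 2-fluorophenyl member; the 2-fluorophenyl member's is the lower by 2.0 kcal/mol.

The change from electronic energy to free energy moves the isopropyl member's barrier by +10.6 kcal/mol and the 2-fluorophenyl member's by +10.3 kcal/mol; the gap, the 2-fluorophenyl member's barrier less the isopropyl member's, goes from -1.7 kcal/mol to -2.0 kcal/mol: a move of 0.3 kcal/mol.

With 166 pairs of 154 reactions of this class counted, a single barrier moves by a median of 10.4 kcal/mol, the gap of a pair by a median of 0.5 kcal/mol, signs left aside; eight of ten gaps stay within 0.9 kcal/mol; among the 95 pairs with a called gap in electronic energy the order is the same in free energy for 77, the other way round for none and too close to call for 18; this pair is one of those counted.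

If a further pair of this class is in question, carry the gap over from electronic energy to free energy unchanged and allow 0.9 kcal/mol, which covers eight cases of ten; against a gap's 0.5 kcal/mol, a barrier's own median move is 10.4 kcal/mol: twice as much or more; the 0.9 kcal/mol comes from the spread of the gaps' moves and says nothing of the error of the harmonic treatment.

Here the gap moves by 0.3 kcal/mol, which is within the allowance of 0.9 kcal/mol; the 2-fluorophenyl member has the lower barrier in electronic energy and in free energy alike: the order holds.

How often such an estimate holds was counted on some computed cases of the class; for further cases it may hold less often.

On the same geometries the more reliable ωB97M-V/def2-TZVP gives electronic barriers of 28.7 kcal/mol for the isopropyl member and 26.5 kcal/mol for the 2-fluorophenyl member.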